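`c1ccc(O/[CH:1]=[CH:9]\[CH2:3][O:5][CH:8]=[CH2:6])cc1`

Six atoms make up the ring in which the bonds change: C1, C9, C3, O5, C8 and C6. In the reactant `c1ccc(O/[CH:1]=[CH:9]\[CH2:3][O:5][CH:8]=[CH2:6])cc1` five bonds link them into an open chain, which runs from C1 through C9, C3, O5 and C8 to the terminal methylene carbon C6. C1 also carries the phenoxy group, whose oxygen and benzene ring take no part in the change. The two chain ends are not bonded to each other. In the product `c1ccc(O[C@@H:1]([CH2:6][CH:8]=[O:5])[CH:9]=[CH2:3])cc1` they are: C6-C1 forms, and across the ring O5-C3 breaks. The remaining four bonds of the ring exchange their character. C8-O5 rises to a double bond and becomes the aldehyde carbonyl, and C3-C9 rises to a double bond and becomes the terminal vinyl group. C6-C8 drops to a single bond, and C9-C1 drops to a single bond. C1, which ends with four different neighbours, becomes a stereocentre. The whole change is written `c1ccc(O/[CH:1]=[CH:9]\[CH2:3][O:5][CH:8]=[CH2:6])cc1>>c1ccc(O[C@@H:1]([CH2:6][CH:8]=[O:5])[CH:9]=[CH2:3])cc1`. At the saddle point the reacting atoms form a ring of six atoms in a boat shape.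

How high does this saddle point lie? The question has several answers, each tied to a choice. From which minimum is the height counted? At which level is the energy evaluated? In which medium? A convention comes before any number: energies are given in electronic energy at ωB97M-V/def2-TZVP//B3LYP-D3(BJ)/def2-SVP in the gas phase, unless something else is named, and a barrier is counted from the reactant at its lowest located minimum. Under this convention the rearrangement has a barrier of 38.4 kcal/mol in electronic energy above the reactant at its lowest located minimum at ωB97M-V/def2-TZVP//B3LYP-D3(BJ)/def2-SVP in the gas phase.

The starting point of the count is the next thing to vary. Following the path back from the saddle point leads to a minimum at its reactant end, and the calculation finds a barrier of 38.4 kcal/mol in electronic energy above the minimum at the reactant end of the path at ωB97M-V/def2-TZVP//B3LYP-D3(BJ)/def2-SVP in the gas phase.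

What do other levels give for the same geometries? Keeping the structures of the saddle point and of the minima on both sides as B3LYP-D3(BJ)/def2-SVP gave them, the barrier in electronic energy above the reactant at its lowest located minimum in the gas phase is 32.1 kcal/mol at B3LYP-D3(BJ)/def2-SVP, 40.8 kcal/mol at M06-2X/6-31G(d), 35.9 kcal/mol at PBE0-D3(BJ)/def2-SVP and 38.4 kcal/mol at ωB97M-V/def2-TZVP. Each value can also be stated as a shift against the level of the geometry. Set against B3LYP-D3(BJ)/def2-SVP, PBE0-D3(BJ)/def2-SVP//B3LYP-D3(BJ)/def2-SVP raises the barrier, counted from the reactant at its lowest located minimum, by 3.8 kcal/mol, both in electronic energy in the gas phase. Set against B3LYP-D3(BJ)/def2-SVP, M06-2X/6-31G(d)//B3LYP-D3(BJ)/def2-SVP raises the barrier, counted from the reactant at its lowest located minimum, by 8.8 kcal/mol, both in electronic energy in the gas phase.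

The medium comes last, with two solvents, each described by two continuum models. For toluene, going from the gas phase to a conductor-like polarizable continuum model of toluene at B3LYP-D3(BJ)/def2-SVP, in electronic energy, lowers the barrier, counted from the reactant at its lowest located minimum, by 1.1 kcal/mol. With the other model of the same solvent, going from the gas phase to the SMD (solvation model based on density) continuum model of toluene at B3LYP-D3(BJ)/def2-SVP, in electronic energy, lowers the barrier, counted from the reactant at its lowest located minimum, by 1.1 kcal/mol. For acetonitrile, going from the gas phase to a conductor-like polarizable continuum model of acetonitrile at B3LYP-D3(BJ)/def2-SVP, in electronic energy, lowers the barrier, counted from the reactant at its lowest located minimum, by 2.3 kcal/mol. Finally, going from the gas phase to the SMD (solvation model based on density) continuum model of acetonitrile at B3LYP-D3(BJ)/def2-SVP, in electronic energy, lowers the barrier, counted from the reactant at its lowest located minimum, by 2.1 kcal/mol.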